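The forecaster's first thought, on seeing `O=[C:6]([NH2:9])[CH:3]1CC1` go to `C1C[CH2:3]1` and `O=[C:6]=[NH:9]`, is a hydrogen that would have to be handed across a very small ring. Let us draw it on the board. H9 sits on N9, N9 is bonded to C6, and C6 carries both the carbonyl oxygen and C3, a carbon of the three-membered ring. In the products the former H9 is on C3 and the amide carbon has left with its nitrogen and oxygen. We read the changes off the drawing: C3-H9 forms, N9-H9 breaks, C6-C3 breaks. The cyclopropane ring itself is drawn the same on both sides of the arrow.

Now the reasoning from the structures alone. The forecaster reasoned that a hydrogen passed around so small a cycle would be forced away from the straight-line transfer it should want. It reasoned that nothing but the developing second bond between nitrogen and carbon could assist the cleavage of the carbon-carbon bond. The forecaster thought that the cyclopropyl group would do nothing to ease matters, since the exocyclic bond at C3 should be somewhat stronger than that of an ordinary alkyl group. The forecaster argued that the carbonyl oxygen would help only by building up the cumulated product. The forecaster concluded that the barrier should be very costly, of the kind it thought typical of amides falling apart in this way. For the geometry, the forecaster pictured the hydrogen roughly midway in its flight and expected it to be somewhat closer to nitrogen than to carbon. The transition state as a whole was expected to be central.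

We turn to what the calculation has for the same questions, and we start with geometry. At the saddle point the reacting atoms C6, N9, H9 and C3 close a ring of four atoms, and the path has a single stage. Where is the hydrogen? On the carbon side the optimised structure shows a C3-H9 distance of 1.25 Å at the transition state, to be set beside a C3-H9 distance of 1.09 Å at the product end of the path. The blind forecast of 1.45 Å for C3-H9 at the transition state is 0.20 Å longer than the calculated value. On the nitrogen side we start from an N9-H9 distance of 1.01 Å at the reactant end of the path and arrive at an N9-H9 distance of 1.46 Å at the transition state. For this second distance, the forecast of 1.32 Å for N9-H9 is 0.14 Å shorter than the calculated value and counts as a hit. The guess that the hydrogen would be closer to nitrogen does not hold, however: at the transition state it is closer to carbon. The carbon-carbon bond goes from a C6-C3 distance of 1.50 Å at the reactant end of the path to a C6-C3 distance of 1.79 Å at the transition state.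

What moves at the top of the path? The saddle point has a single imaginary frequency of 1160i cm-1. In that mode, of the stretching of the three forming and breaking bonds in the imaginary mode, N9-H9 makes up 50%, and of the stretching of the three forming and breaking bonds in the imaginary mode, C3-H9 makes up 48%. For the third bond, of the stretching of the three forming and breaking bonds in the imaginary mode, C6-C3 makes up 3%.

Next we ask what it costs, and we need a convention for that: the level is ωB97M-V/def2-TZVP//B3LYP-D3(BJ)/def2-SVP in the gas phase and the energies are given in electronic energy, unless something else is named; a barrier is counted from the minimum at the reactant end of the path. Computed in this way, the fragmentation has a 78.8 kcal/mol barrier in electronic energy above the minimum at the reactant end of the path at ωB97M-V/def2-TZVP//B3LYP-D3(BJ)/def2-SVP in the gas phase. Regarding that height, the blind forecast of 78.0 kcal/mol for the barrier in electronic energy above the minimum at the reactant end of the path at ωB97M-V/def2-TZVP//B3LYP-D3(BJ)/def2-SVP in the gas phase lies 0.8 kcal/mol under the calculated value and counts as a hit. Across the whole step we find a reaction energy in electronic energy between the minima at the two ends of the path at ωB97M-V/def2-TZVP//B3LYP-D3(BJ)/def2-SVP in the gas phase that comes to 15.9 kcal/mol.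

The remaining question is how far the bonding has changed at the saddle point. A word on definitions: charges are IAO charges and bond orders are Wiberg bond orders in the IAO basis, at B3LYP-D3(BJ)/def2-SVP. Bond by bond, C3-H9 has covered 48% of the way to its product bond order at the transition state, and N9-H9 has covered 70% of the way to its product bond order. For the bond between the amide carbon and the ring, C6-C3 has covered 44% of the way to its product bond order. The bond between nitrogen and the amide carbon appears as N9-C6 with a bond order of 1.51. Averaged, the three forming and breaking bonds have made 54% of their change in bond order on average, and we also have a synchronicity of 0.85 at the transition state. On the place of the saddle point along the path, the blind forecast that the transition state would be central holds: the transition state is central.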